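`C=[C:7](N)/[C:4](=[CH:9]/C)[NH2:3]`

An amino group, N3, on C4, a second amino group and a methylene end on C7, a methyl group and one hydrogen on C9: `C=[C:7](N)/[C:4](=[CH:9]/C)[NH2:3]>>C=[C:7](N)[CH:9](C)[C-:4]=[NH2+:3]`. This step is classed by the bonds that change in it: a carbon-carbon bond forms, a carbon-carbon bond breaks, a carbon-nitrogen single bond becomes a double bond and a carbon-carbon double bond becomes a single bond; the other members are steps that start from one molecule, taken from a public data set and computed anew, that share this pattern. Membership goes by the changing bonds and by which of them share an atom, not by what else the molecule bears; the largest member has 10 non-hydrogen atoms. The reactant is an uncharged open-chain diene. Its two double bonds are joined by C4-C7: the terminal one runs from C7 to the methylene carbon, the inner one from C4 to C9. Neither C4 nor C7 bears a hydrogen. Reactant and product are isomers, with no atom gained or lost. Which atom changes partner? C7 does, from C4 to C9, the other carbon of the inner double bond. C4-C7 breaks and C7-C9 forms. C4-C9 drops to a single bond, and C4-N3 rises to a double bond. At the saddle point, C4, C7 and C9 form a three-membered ring, with N3 outside it. What is new in the product sits at three atoms. C9 now bears four groups, C4, C7, its methyl group and its hydrogen, so it is a saturated carbon. C4 is left with N3 and C9 as its two neighbours and has a formal negative charge. N3, with its two hydrogens, has a formal positive charge. The two barriers are taken from the minimum at the reactant end of the path; one level serves throughout, B3LYP-D3(BJ)/def2-SVP, for geometries and harmonic frequencies too; free energies are for an ideal gas at 1 atm, 298.15 K; in this class one molecule passes through the saddle point. Three terms lead from the electronic barrier to the free energy of activation: zero-point energy, thermal enthalpy, and minus the temperature times the entropy, each as a change. -1.6 kcal/mol: that is the correction of this step, whose barrier is 70.9 kcal/mol in electronic energy and 69.3 kcal/mol in free energy. Over 110 counted steps of the class: a median correction of -1.6 kcal/mol, -2.5 kcal/mol to -0.8 kcal/mol for four in five; this step's correction lies inside that range. With only the electronic barrier of a further step in hand: take off 1.6 kcal/mol, keep 0.9 kcal/mol as margin; at least four of five counted steps lay inside. 70.9 kcal/mol less 1.6 kcal/mol leaves 69.3 kcal/mol; computed: 69.3 kcal/mol; the gap, 0.0 kcal/mol, lies inside the margin.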